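In the reaction as drawn, `C[S:1][O:4][C@H:8](c1c(F)c(F)c(F)c(F)c1F)[C:5]#[CH:6]>>C[S@@:1]([CH:6]=[C:5]=[CH:8]c1c(F)c(F)c(F)c(F)c1F)=[O:4]`, the reacting carbon C8 bears the pentafluorophenyl ring and one hydrogen, O4 stands on C8, a methyl group stands on S1, and C6 is the alkyne end with one hydrogen. As drawn, from left to right, this step is a [2,3]-sigmatropic rearrangement of a propargylic sulfenate to an allenyl sulfoxide. The left-hand molecule is a sulfenate: S1 has two neighbours, the methyl carbon and O4, and O4 links it to C8. C8 is a stereocentre as drawn, with four different neighbours: O4, C5, a carbon of the aryl ring and hydrogen. C5 joins C8 to the terminal alkyne carbon C6. The atoms S1, O4, C8, C5 and C6 make a chain of five, and its two ends are the atoms that become bonded. The right-hand molecule is a sulfoxide with an allene on sulfur. S1 there is a stereocentre as drawn, with the methyl group, O4 and C6 around it. The allene runs C6, C5, C8, with C5 in the middle carrying no hydrogen; C6 has one hydrogen and S1, and C8 has one hydrogen and the aryl ring. C6-S1 forms as the new bond between carbon and sulfur. C8-O4 breaks, which leaves O4 bonded to S1 alone. O4-S1 rises to a double bond. C5-C8 rises to a double bond. C6-C5 drops to a double bond from the triple bond of the alkyne. A reaction energy is the difference between the reactant and the product, each at its lowest located minimum; the geometries come from B3LYP-D3(BJ)/def2-SVP and stay the same at both levels; all energies are electronic energies in the gas phase. This step's reaction energy is -0.8 kcal/mol at B3LYP-D3(BJ)/def2-SVP and -13.6 kcal/mol at B3LYP-D3(BJ)/def2-TZVP; the shift is -12.8 kcal/mol. Within the class, over 89 counted steps, the shift has a median of -11.8 kcal/mol, eight of ten from -12.8 kcal/mol to -11.3 kcal/mol; this step is among those counted and lies at the lower end of that span. With a further step of this class in hand, the estimate of the reaction energy at B3LYP-D3(BJ)/def2-TZVP is the value at B3LYP-D3(BJ)/def2-SVP less 11.8 kcal/mol, allowing 1.0 kcal/mol, that span's farthest reach from its median; what the margin covers is the shift's spread among the counted steps, not the error of either level. For this step the rule yields -0.8 kcal/mol less 11.8 kcal/mol, that is -12.6 kcal/mol, where B3LYP-D3(BJ)/def2-TZVP gives -13.6 kcal/mol, a gap of 1.0 kcal/mol, inside the margin.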